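Two methoxy groups sit on boron and a phenoxy group sits on a carbon of the alkene, and you can read both straight off the reaction as drawn: `CO[B:1](OC)[CH2:4]/[CH:3]=[CH:5]/Oc1ccccc1>>CO[B:1](OC)[C@@H:5](Oc1ccccc1)[CH:3]=[CH2:4]`. As drawn, from left to right, this step is a 1,3-borotropic shift of an allylboron compound.

What is the reactant, then? Start at B1. It carries its two methoxy groups through their oxygens, and its one bond to carbon goes to C4, a methylene group. C4 is joined to C3, and C3 is joined by a double bond to C5. So boron stands on a saturated carbon, with one bond between that carbon and the alkene. And what does C5 bear? It has one hydrogen and the phenoxy oxygen, and the phenyl ring on that oxygen has six carbons and no further substituent. C3 bears one hydrogen. As drawn, the double bond is trans, with C4 and the phenoxy oxygen on opposite sides of C3-C5.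

Which bonds change? There are four, all among B1, C3, C4 and C5. B1-C4 breaks and B1-C5 forms. C3-C5 drops to a single bond, and C4-C3 rises to a double bond. The methoxy groups stay on boron, and the phenoxy oxygen stays on C5.

What is new in the product, `[CH2:4]=[CH:3][C@H:5](Oc1ccccc1)[B:1](OC)OC`? Boron and the phenoxy oxygen now share one carbon: C5 bears both, along with C3 and one hydrogen. Those are four different groups, so C5 is a stereocentre, drawn here as one enantiomer. C4 is now the methylene end of a terminal alkene.

Electronic energies in the gas phase, barriers from the reactant at its lowest located minimum; both levels on geometries from B3LYP-D3(BJ)/def2-SVP. The barrier of this step: 44.2 kcal/mol at B3LYP/def2-SVP; 42.2 kcal/mol at B3LYP-D3(BJ)/def2-SVP; the move, -2.0 kcal/mol. In its class, 47 steps computed alike, the same change comes to -2.5 kcal/mol in the median and to between -3.0 kcal/mol and -1.5 kcal/mol in eight of ten: this step lies inside that span. What to allow for on a next step of this class computed alike: 1.0 kcal/mol around the barrier at B3LYP/def2-SVP with the class's median added, as in eight of ten or more of these steps. Held against this step: the sum, 41.7 kcal/mol, lies 0.5 kcal/mol from the barrier at B3LYP-D3(BJ)/def2-SVP, 42.2 kcal/mol: inside the allowance.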